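`[CH:8]#[N+:5][CH2-:4].N#CC[CH:1]=[CH2:9]>>N#CC[C@@H:1]1[CH2:4][N:5]=[CH:8][CH2:9]1`

`[CH:8]#[N+:5][CH2-:4].CC(=O)O[CH:1]=[CH2:9]>>CC(=O)O[C@@H:1]1[CH2:4][N:5]=[CH:8][CH2:9]1`

Taken from left to right as drawn, each of the two reactions is a 1,3-dipolar cycloaddition of a nitrile ylide to an alkene.

One group is swapped between the two reactions: C1 of the alkene carries a cyanomethyl group, bonded through its methylene carbon, in the cyanomethyl member and an acetoxy group, bonded through oxygen, in the acetoxy member. On the left-hand side of each reaction stand two molecules: the nitrile ylide, with C8 at one end, N5 in the middle and the methylene carbon C4 at the other end, and the alkene, whose double bond joins C1 to the terminal carbon C9. On the right-hand side stands one molecule, a five-membered ring of C1, C4, N5, C8 and C9. In both members C8-C9 forms, C4-C1 forms, C9-C1 drops to a single bond, and no bond breaks. The ylide's carbon-nitrogen triple bond appears in the ring as a carbon-nitrogen double bond. On both sides the changed group sits directly on C1, an atom whose bonds change.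

A reaction energy is, for both members, the difference between the separate, relaxed molecules of the two sides, left-hand side subtracted from right-hand side; which member has the lower, that is the more negative, reaction energy is said only for differences above 1.0 kcal/mol; gas phase and electronic energy are common to the four reaction energies; at neither level is a structure relaxed again: reactants and products stand as optimised at B3LYP-D3(BJ)/def2-SVP.

The cyanomethyl member has a reaction energy of -73.7 kcal/mol at M06-2X/def2-TZVP, the acetoxy member one of -74.5 kcal/mol; the two differ by 0.8 kcal/mol: too close to call.

At ωB97M-V/def2-TZVP the cyanomethyl member shows a reaction energy of -76.9 kcal/mol, the acetoxy member one of -78.0 kcal/mol; the acetoxy member's reaction energy is the lower of the two, by 1.1 kcal/mol.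

Subtracting the cyanomethyl member's reaction energy from the acetoxy member's gives the energy of a formal exchange: the acetoxy member's reaction forwards, the cyanomethyl member's backwards.

On going from M06-2X/def2-TZVP to ωB97M-V/def2-TZVP the reaction energy of the cyanomethyl member shifts by -3.2 kcal/mol, the one of the acetoxy member by -3.5 kcal/mol: the difference goes from -0.8 kcal/mol to -1.1 kcal/mol, a change of 0.3 kcal/mol.

For this class the count runs over 328 pairs, which draw on 315 reactions: a pair's difference changes by a median of 0.2 kcal/mol, against 3.7 kcal/mol for a reaction energy alone, both as sizes; in eight pairs out of ten the change is 0.4 kcal/mol or less; of 211 pairs with a lower member at M06-2X/def2-TZVP, that member is still the lower at ωB97M-V/def2-TZVP in 201, the other one in none, and the call is too close in 10; the pairs counted for the class include this pair.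

Given a further pair from this class, the difference at ωB97M-V/def2-TZVP can be put equal to the one at M06-2X/def2-TZVP, a rule that is off by 0.4 kcal/mol or less eight times out of ten; in 201 of the 211 ranked pairs the lower member stays the same; a difference changes by 0.2 kcal/mol in the median, a reaction energy on its own shifts by 3.7 kcal/mol: at least twice as much; the counts compare one setting with the other and give no verdict on either level.

In this pair the difference changes by 0.3 kcal/mol, within the rule's 0.4 kcal/mol; and a ranking is possible at ωB97M-V/def2-TZVP (the acetoxy member lower) but not at M06-2X/def2-TZVP.

How often such an estimate holds was counted on some computed cases of the class; for further cases it may hold less often.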